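`C[C:6](=[CH2:8])[O:3][CH2:9]/[CH:7]=[CH:5]/C`

Six atoms make up the ring in which the bonds change: C8, C6, O3, C9, C7 and C5, in that order around the ring, which has the shape of a boat at the transition state. In the reactant, `C[C:6](=[CH2:8])[O:3][CH2:9]/[CH:7]=[CH:5]/C`, these atoms form an open chain, and the molecule is an acyclic ether. O3 links two carbon units. On one side stands C6, which carries a methyl group and is double-bonded to the terminal methylene carbon C8. On the other side stands the methylene carbon C9, joined to C7. C7 and C5 share a carbon-carbon double bond, drawn trans, with C9 on C7 and a methyl group on C5. Each of these two alkene carbons also carries one hydrogen. C8 and C5 are the two ends of the six-atom chain, and they have no bond to each other in the reactant.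

In this step C8-C5 forms, joining those ends, and O3-C9 breaks, cutting the chain at the oxygen. In the same step C6-O3 rises to a double bond and C9-C7 rises to a double bond, while C8-C6 drops to a single bond and C7-C5 drops to a single bond. No hydrogen changes its carbon, and reactant and product are isomers.

The product, `C[C:6]([CH2:8][C@@H:5](C)[CH:7]=[CH2:9])=[O:3]`, is an open-chain ketone with a terminal alkene. O3 is now the carbonyl oxygen on C6, and the methyl group of C6 stays there, giving a methyl ketone. C8 is a methylene group between C6 and C5. C5 keeps its methyl group and its hydrogen and now bears four different substituents, which makes it a stereocentre, drawn as one configuration. C7 and C9 form the vinyl group on C5, and C9, which carried the oxygen in the reactant, is its terminal methylene carbon. A card of this reaction's class is counted over 42 reactions that we have computed ourselves, each with a path that joins its two ends; each is, as drawn, a Claisen-type [3,3]-sigmatropic rearrangement of an allyl vinyl or allyl aryl ether, sulfide or amine; all of them are computed here along the path that passes through a boat-shaped saddle point, start from a 2,6-disubstituted allyl vinyl ether, and vary in the (E) group on the end carbon of the allyl part, with a methyl group on the oxygen-bearing vinyl carbon. A barrier counts from the minimum at the reactant end of the path; all energies are electronic, at ωB97M-V/def2-TZVP//B3LYP-D3(BJ)/def2-SVP in the gas phase. On the card the middle eight tenths of the barriers run from 33.7 kcal/mol to 35.5 kcal/mol, around a median of 34.9 kcal/mol. The card's test on itself: each member is left out in turn and given the median of the others; the mean absolute error is 0.5 kcal/mol, and 98% of the estimates lie within two kcal/mol. The card's estimate for this reaction, made without it, comes to 34.9 kcal/mol. Its calculated barrier is 35.2 kcal/mol. Against the card's middle eight tenths this barrier lies inside the span. The estimate missed by 0.3 kcal/mol, too low; that is about as large as the card's mean error of 0.5 kcal/mol. At the saddle point, for C8-C5 eight of ten of the card's reactions have 2.38 Å to 2.45 Å, the card estimates 2.42 Å, and the calculation gives 2.41 Å; for O3-C9 eight of ten of the card's reactions have 1.93 Å to 2.02 Å, the card estimates 1.97 Å, and the calculation gives 1.97 Å. Judged by how far the bond changes have come, the transition state is central.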